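Start with the groups around the reacting atoms, as drawn: `C[N+:7]([CH-:1][C:3](C(F)(F)F)=[CH2:2])=[CH2:5]>>C[N:7]1[CH:1]=[C:3](C(F)(F)F)[CH2:2][CH2:5]1`. N7 carries a methyl group, a formal plus charge and the methylene end C5. Its other neighbour, C1, holds one hydrogen and the formal minus charge. Next along is C3, which bears the trifluoromethyl group and the second methylene end, C2. So the two carbons that have to meet, C5 and C2, each carry two hydrogens, and the trifluoromethyl group stands right next to C2.

As drawn, from left to right, this step is a 1,5-electrocyclisation of a C-vinyl azomethine ylide. The product is a five-membered ring. One new bond forms, C5-C2, and no bond breaks as drawn. In the same step, N7-C5 drops to a single bond, C3-C2 drops to a single bond, and C1-C3 rises to a double bond.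

How close are the two methylene ends at the top of the path, and how much of the new bond is there by then? By bond order is meant the Wiberg bond order in the IAO basis, by charge the IAO charge, at B3LYP-D3(BJ)/def2-SVP. The optimised transition state has a C5-C2 distance of 2.49 Å at the transition state and a bond order of 0.44 for C5-C2. The finished bond comes in at a C5-C2 distance of 1.54 Å at the product end of the path. C5-C2 has covered 32% of the way to its product bond order at the transition state. What about the rest of the chain? At the same point the calculation has a bond order of 1.44 for C1-C3, a bond order of 1.30 for N7-C5 and a bond order of 1.43 for C3-C2.

Does the charge on either closing carbon shift on the way up? The calculation places a charge of -0.32 e on C5 at the reactant end of the path and a charge of -0.27 e on C5 at the transition state. For the other end it places a charge of -0.34 e on C2 at the reactant end of the path and a charge of -0.33 e on C2 at the transition state. The saddle point is early, and along the path the bonds change in one stage.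

How high is the climb, and where does the step end? Barriers are counted from the minimum at the reactant end of the path; unless something else is named they are given in free energy (low modes after Grimme, 1 atm), in the gas phase, at ωB97M-V/def2-TZVP//B3LYP-D3(BJ)/def2-SVP. The calculation gives a barrier of 9.1 kcal/mol in free energy (low modes after Grimme, 1 atm) above the minimum at the reactant end of the path at ωB97M-V/def2-TZVP//B3LYP-D3(BJ)/def2-SVP in the gas phase. The ring closure ends with a reaction energy of -44.5 kcal/mol in free energy (low modes after Grimme, 1 atm) between the minima at the two ends of the path at ωB97M-V/def2-TZVP//B3LYP-D3(BJ)/def2-SVP in the gas phase.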